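How high is the barrier of the step `C(/C)(CC/[CH:11]=[N:2]\c1ccc(F)cc1)=C/CC(/C=C/C(=O)CC)(C)C.O=[C:10]([C@@H]1CCC[N:1]1/[CH:5]=[CH:3]/C)[OH:9]>>[C@H]1([C:10](=O)[O-:9])/[N+:1](CCC1)=[CH:5]/[C@@H:3](C)[C@@H:11](CC/C(C)=C/CC(C)(C)/C=C/C(CC)=O)[NH:2]c1ccc(F)cc1`, and what does that number depend on?

Two bonds have to be made, C11-C3 and N2-H9, and one has to be broken, H9-O9. In the reactants C3, which carries a methyl group, is doubly bonded to C5, C5 is bonded to the ring nitrogen N1, C11 is doubly bonded to N2, and H9 is bonded to O9 of the carboxylic acid group. In the product C5-C3 turns into a single bond, N1-C5 becomes a double bond and C11-N2 turns into a single bond; N1 bears a positive formal charge and O9 a negative one. The drawing shows an addition of a proline enamine to an imine.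

One saddle point lies between these two sides, and its barrier can be quoted as several numbers. What does each kind of energy make of it? From which zero is it counted?

Barriers count from the separate molecules, as gas-phase electronic energy, unless noted. Geometries and energies were produced by OrbMol v2, a neural network potential.

The calculation puts this saddle point at a barrier that comes to 4.5 kcal/mol in electronic energy above the isolated molecules. In the treatment after Grimme, each vibration's entropy lies between that of a harmonic oscillator and that of a free rotor, the softer the vibration the closer to the rotor, while zero-point energy and enthalpy stay harmonic. Free energy brings a barrier that comes to 20.8 kcal/mol in free energy (Grimme's treatment of low modes, at 298 K and 1 atm) above the separate molecules. Free energy in place of electronic energy raises the barrier from the separated molecules by 16.3 kcal/mol. The path started from one initial conformer.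

The zero of the count is the remaining question. Two partners offer two zeros, and the separated molecules are one of them. The second zero brings a barrier that comes to 17.3 kcal/mol in electronic energy above the complex of the two partners. The electronic barrier is 12.8 kcal/mol higher from the two partners' complex than from the isolated molecules. Beside it stands a barrier that comes to 18.6 kcal/mol in free energy above the partners' complex.

The step has a 0.7 kcal/mol reaction energy in electronic energy between the two end minima (from the complex, not from the separate molecules). The potential was trained to match ωB97M-V in def2-TZVPD. To agree with DFT on similar steps, the energy of the saddle point was lowered by three tenths of a kcal/mol. Zero-point energy is not part of the electronic energies, while a hydrogen moves in this step.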